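`[CH2:8]=[N+:9]=[N-:2].FC(F)[C:1]#[CH:3]>>FC(F)[C:1]1=[CH:3][CH2:8][N:9]=[N:2]1`

`Clc1ccc([CH:8]=[N+:9]=[N-:2])cc1.FC(F)[C:1]#[CH:3]>>FC(F)[C:1]1=[CH:3][C@@H:8](c2ccc(Cl)cc2)[N:9]=[N:2]1`

One class holds both reactions shown: taken from left to right as drawn, either one is a 1,3-dipolar cycloaddition of a diazo compound to an alkyne.

The single change between the two structures stands on C8: in the hydrogen member C8 bears two hydrogen atoms, and in the 4-chlorophenyl member a 4-chlorophenyl group replaces one of them. The left-hand side of each reaction holds two separate molecules. One is the diazo compound, an open chain C8, N9, N2 with a formal positive charge on N9 and a formal negative charge on N2. The other is the alkyne, with a triple bond C3-C1, a hydrogen atom on C3 and a difluoromethyl group on C1. The right-hand side of each reaction holds one molecule, a five-membered ring of the atoms C1, C3, C8, N9 and N2, with no formal charges. Two bonds stand there that the left-hand side does not have: C8-C3 forms, and N2-C1 forms, each a new single bond. C8-N9 drops to a single bond. C3-C1, triple on the left-hand side, is a double bond on the right-hand side. No connection between two atoms is gone. In the 4-chlorophenyl member the changed group stands on C8 on both sides, directly on an atom whose bonds change. In the diazo compound C8 is the chain end; in the product C8 is a ring atom bonded to C3 and N9, and it is drawn with one configuration. The chlorine atom stands on the aromatic ring, opposite the carbon bonded to C8.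

The four reaction energies are electronic energies, computed for the gas phase; structures are not part of the comparison: reactants and products are those optimised at B3LYP-D3(BJ)/def2-SVP for both levels; right-hand side less left-hand side, taken between the separate, relaxed molecules of the two sides: that is either member's reaction energy; lower means further towards the negative; at 1.0 kcal/mol or less apart, two reaction energies are too close to call. For the reaction energy at M06-2X/def2-TZVP the calculation returns -56.6 kcal/mol for the hydrogen member and -50.5 kcal/mol for the 4-chlorophenyl member: a difference of 6.1 kcal/mol, and the hydrogen member lies lower. Taken at ωB97M-V/def2-TZVP, the reaction energy is -60.7 kcal/mol in the hydrogen member's case and -56.2 kcal/mol in the 4-chlorophenyl member's: a difference of 4.5 kcal/mol, and the hydrogen member lies lower. The 4-chlorophenyl member's reaction energy less the hydrogen member's equals the energy of an exchange on paper, in which the 4-chlorophenyl member's reaction runs forwards and the hydrogen member's backwards. Between M06-2X/def2-TZVP and ωB97M-V/def2-TZVP the shifts in reaction energy are -4.1 kcal/mol for the hydrogen member, -5.7 kcal/mol for the 4-chlorophenyl member; that takes the difference from +6.1 kcal/mol to +4.5 kcal/mol: a change of 1.6 kcal/mol. The count for this class covers 329 pairs built from 315 reactions: the median shift of a reaction energy is 5.1 kcal/mol in size, the median change of a difference 0.4 kcal/mol; eight in ten differences change by 0.7 kcal/mol or less; for the 261 pairs that can be ranked at M06-2X/def2-TZVP, the ranking at ωB97M-V/def2-TZVP is the same in 254, reversed in none and too close to call in 7; that count includes this pair. On a further pair from this class, carry the difference at M06-2X/def2-TZVP over unchanged; eight times out of ten the difference at ωB97M-V/def2-TZVP lies within 0.7 kcal/mol of that; in 254 of the 261 ranked pairs the lower member stays the same; one reaction energy alone shifts by 5.1 kcal/mol in the median, at least double the 0.4 kcal/mol of a difference; whether either level is right in itself, these counts do not say. This pair: a change of 1.6 kcal/mol in the difference, outside the 0.7 kcal/mol that covers eight pairs in ten; the hydrogen member stays the lower member, at M06-2X/def2-TZVP and at ωB97M-V/def2-TZVP.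

How often such an estimate holds was counted on some computed cases of the class; for further cases it may hold less often.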